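Which groups sit on or next to the reacting atoms of `C[N+:2](=[CH2:3])[CH-:7]/[C:6](C)=[C:1](/Cl)[CH3:5]>>C[N:2]([CH3:3])/[CH:7]=[C:6](/C)[C:1](Cl)=[CH2:5]`? As drawn, from left to right, this step is a [1,6] shift of hydrogen from a methyl group, cis to the dipole on the far carbon of the vinyl group, to the methylene end of a vinyl azomethine ylide, giving an N-methyl-1-aminodiene.

What does each reacting atom carry in the reactant? C5 is a methyl carbon on C1, and C1 also bears a chlorine atom. C1 is double-bonded to C6, which bears a methyl group and is joined to C7. C7 carries one hydrogen and the formal negative charge. N2 carries the formal positive charge and is joined to C7, to a methyl group and to the methylene carbon C3.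

Which bonds change? H5-C5 breaks and H5-C3 forms. C5-C1 rises to a double bond, C1-C6 drops to a single bond, C6-C7 rises to a double bond and N2-C3 drops to a single bond.

What is new in the product? In `[CH2:5]=[C:1](Cl)/[C:6](C)=[CH:7]\[N:2](C)[CH3:3]`, C3 is a methyl group on N2, C5 is a methylene end, and the formal charges are gone.

On geometries from B3LYP-D3(BJ)/def2-SVP throughout: electronic energies in the gas phase, with barriers from the reactant at its lowest located minimum. From B3LYP-D3(BJ)/def2-SVP to ωB97M-V/def2-TZVP this step's barrier goes from 3.6 kcal/mol to 6.8 kcal/mol: by +3.2 kcal/mol. In its class the 127 steps computed alike have a median move of +2.3 kcal/mol; eight of ten are found in the span from +1.2 kcal/mol to +3.3 kcal/mol: this step lies inside that span. What carries over to a next step computed alike is the barrier at B3LYP-D3(BJ)/def2-SVP plus the class's median, with an allowance of 1.1 kcal/mol, as an estimate of the barrier at ωB97M-V/def2-TZVP: eight of ten or more of the counted steps lay inside. The bare distance between this step's two barriers is 3.2 kcal/mol; after the median is added the sum, 5.9 kcal/mol, stands 0.9 kcal/mol away, within the allowance. This step belongs to the 127 steps counted.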